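`COC(OC)[C:1]1=[C:3](c2ccccc2)[O:9][C:10](=[O:2])[C:5]1=[O:4]`

Two bonds have to break, O9-C10 and C10-C5, in `COC(OC)[C:1]1=[C:3](c2ccccc2)[O:9][C:10](=[O:2])[C:5]1=[O:4]>>COC(OC)[C:1]([C:3](c1ccccc1)=[O:9])=[C:5]=[O:4].[C-:10]#[O+:2]`. No new pair of atoms gets joined. I read the left side carefully. The ring is five-membered: C1, C3, O9, C10 and C5. C1 carries the dimethoxymethyl group and C3 carries the phenyl group. C1 and C3 share the ring double bond. C10 holds O2 and C5 holds O4, each as a carbonyl oxygen. Cut both ring bonds and C10 leaves with O2 as `[C-]#[O+]`. What stays behind is the open-chain `COC(OC)C(=C=O)C(=O)c1ccccc1`.

The step drawn here, read from left to right, is a loss of carbon monoxide from a furan-2,3-dione to an alpha-oxoketene.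

Now I do the bookkeeping on the remaining fragment. O9-C3 rises to a double bond, so C3 becomes a ketone carbon. C5-C1 rises to a double bond. C1-C3 drops to a single bond. C5 now carries double bonds to both C1 and O4.

That settles the structures, and three questions are open. How high is the saddle point between these two sides? What does the reaction energy come to? How far do those two numbers differ from level to level?

I fix the structures first. The saddle point and the minima on both sides were optimised at B3LYP-D3(BJ)/def2-SVP. Every other level here is a single point on those geometries. The level is B3LYP-D3(BJ)/def2-SVP in the gas phase and the energies are given in electronic energy, unless something else is named; a barrier is counted from the reactant at its lowest located minimum.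

I start with the barrier. The step faces a 33.3 kcal/mol barrier in electronic energy above the reactant at its lowest located minimum at B3LYP-D3(BJ)/def2-SVP in the gas phase. Across the two sides I note a reaction energy in electronic energy between the separate, relaxed molecules of the two sides at B3LYP-D3(BJ)/def2-SVP in the gas phase that comes to 24.3 kcal/mol.

Now I change the basis set alone, and B3LYP-D3(BJ)/def2-TZVP comes next. How high is the saddle point there? The calculation has a 29.6 kcal/mol barrier in electronic energy above the reactant at its lowest located minimum at B3LYP-D3(BJ)/def2-TZVP//B3LYP-D3(BJ)/def2-SVP in the gas phase. In electronic energy in the gas phase, the change from B3LYP-D3(BJ)/def2-SVP to B3LYP-D3(BJ)/def2-TZVP//B3LYP-D3(BJ)/def2-SVP lowers the barrier, counted from the reactant at its lowest located minimum, by 3.6 kcal/mol. For the two sides I write down a reaction energy in electronic energy between the separate, relaxed molecules of the two sides at B3LYP-D3(BJ)/def2-TZVP//B3LYP-D3(BJ)/def2-SVP in the gas phase that comes to 16.5 kcal/mol.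

Next I switch to another functional on the basis set I started from, PBE0-D3(BJ)/def2-SVP. Here the step carries a 39.7 kcal/mol barrier in electronic energy above the reactant at its lowest located minimum at PBE0-D3(BJ)/def2-SVP//B3LYP-D3(BJ)/def2-SVP in the gas phase. In electronic energy in the gas phase, the change from B3LYP-D3(BJ)/def2-SVP to PBE0-D3(BJ)/def2-SVP//B3LYP-D3(BJ)/def2-SVP raises the barrier, counted from the reactant at its lowest located minimum, by 6.5 kcal/mol. Between the two sides stands a reaction energy in electronic energy between the separate, relaxed molecules of the two sides at PBE0-D3(BJ)/def2-SVP//B3LYP-D3(BJ)/def2-SVP in the gas phase that comes to 32.1 kcal/mol.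

The next functional on that basis set is ωB97X-D/def2-SVP. I ask the same two questions again. The saddle point now comes with a 37.5 kcal/mol barrier in electronic energy above the reactant at its lowest located minimum at ωB97X-D/def2-SVP//B3LYP-D3(BJ)/def2-SVP in the gas phase. In electronic energy in the gas phase, the change from B3LYP-D3(BJ)/def2-SVP to ωB97X-D/def2-SVP//B3LYP-D3(BJ)/def2-SVP raises the barrier, counted from the reactant at its lowest located minimum, by 4.2 kcal/mol. The two sides are separated by a reaction energy in electronic energy between the separate, relaxed molecules of the two sides at ωB97X-D/def2-SVP//B3LYP-D3(BJ)/def2-SVP in the gas phase that comes to 25.0 kcal/mol.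

One more change remains, in both functional and basis set. I take the same route through it. The step has a 30.7 kcal/mol barrier in electronic energy above the reactant at its lowest located minimum at M06-2X/6-311+G(d,p)//B3LYP-D3(BJ)/def2-SVP in the gas phase. For the two sides I record a reaction energy in electronic energy between the separate, relaxed molecules of the two sides at M06-2X/6-311+G(d,p)//B3LYP-D3(BJ)/def2-SVP in the gas phase that comes to 14.1 kcal/mol. In electronic energy in the gas phase, the change from B3LYP-D3(BJ)/def2-SVP to M06-2X/6-311+G(d,p)//B3LYP-D3(BJ)/def2-SVP lowers the barrier, counted from the reactant at its lowest located minimum, by 2.5 kcal/mol.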